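What can be read off the drawing, before any energy is asked for? The acetyl member is `C/[N+:1]([CH2-:5])=[CH:9]/[C:6](C)=O.C[Se][CH:7]=[CH2:2]>>C[Se][C@@H:7]1[C@@H:9]([C:6](C)=O)[N:1](C)[CH2:5][CH2:2]1`. In the three-atom dipole, N1 stands in the middle with a methyl group and a formal positive charge, C5 is a methylene end with a formal negative charge, and C9 bears the acetyl group. The alkene `[CH2:2]=[CH:7][Se]C` has its methylseleno group on C7, and C2 is its unsubstituted end. Two bonds form, C9-C7 and C5-C2, and the C7-C2 and N1-C9 double bonds drop to single bonds; the product holds a five-membered ring.

The methyl member starts from `[CH2-:5]/[N+:1](C)=[CH:9]\C` and the same alkene. One group differs: a methyl group replaces the acetyl group on C9. That atom is itself a reacting one, the end of the dipole where C9-C7 forms.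

What should such a swap do? The forecaster reasoned that the selenium lone pair would feed density into the alkene. It argued that the decisive interaction would run from the alkene's filled orbital into the dipole's empty one. The forecaster expected the acetyl group to pull density out of the dipole and to drop that empty orbital. A methyl group should push a little density in and do little for that interaction. The forecaster concluded that the acetyl member would have the lower barrier, and it guessed how wide the gap would be.

The setting, unless another is named: electronic energy, ωB97M-V/def2-TZVP//B3LYP-D3(BJ)/def2-SVP, the gas phase; a barrier is measured from the separated molecules. On the order of the two barriers, the blind forecast that the acetyl member would have the lower barrier does not hold: the barrier in electronic energy above the separated molecules at ωB97M-V/def2-TZVP//B3LYP-D3(BJ)/def2-SVP in the gas phase for the methyl member, -1.3 kcal/mol, is lower than that for the acetyl member, 2.9 kcal/mol. The blind forecast of 3.0 kcal/mol for the gap by which the acetyl member would lie below the other, both barriers taken in electronic energy above the separated molecules at ωB97M-V/def2-TZVP//B3LYP-D3(BJ)/def2-SVP in the gas phase, came out 7.2 kcal/mol too large. From one member to the other, the barrier in electronic energy above the separated molecules at ωB97M-V/def2-TZVP//B3LYP-D3(BJ)/def2-SVP in the gas phase of the methyl member lies 4.2 kcal/mol below that of the acetyl member. Is one level enough for a sceptic? At a second one, the barrier in electronic energy above the separated molecules at B3LYP-D3(BJ)/def2-SVP in the gas phase for the acetyl member, -1.2 kcal/mol, is higher than that for the methyl member, -4.5 kcal/mol.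

A barrier says nothing about the saddle points themselves. What has happened there to the bonds and the atoms? By bond order is meant the Wiberg bond order in the IAO basis, by charge the IAO charge, at B3LYP-D3(BJ)/def2-SVP. Where on the path does each member stand? The transition state is early in both members.

The group was swapped on C9. The next bond to ask about is C9-C7. The two members are about the same in the C9-C7 distance and the charge on C2, all at the transition state. Then comes C5-C2, at the other end of the dipole from the group. C5-C2 at the transition state of the acetyl member, 2.21 Å, is shorter than that bond at the transition state of the methyl member, 2.45 Å. How do the two new bonds stand beside each other inside each member? C9-C7 at the transition state of the acetyl member, 2.55 Å, is longer than C5-C2, 2.21 Å. C9-C7 at the transition state of the methyl member, 2.54 Å, is longer than C5-C2, 2.45 Å, and C5-C2 and C9-C7 are about equally far along at the transition state of the methyl member.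

Where does each step end? The reaction energy in electronic energy between the separate, relaxed molecules of the two sides at ωB97M-V/def2-TZVP//B3LYP-D3(BJ)/def2-SVP in the gas phase for the methyl member, -71.7 kcal/mol, is lower than that for the acetyl member, -55.3 kcal/mol.

What of the charges on the two ends of the dipole? At C9, the charge on C9 at the transition state of the acetyl member, -0.18 e, is more negative than that at the transition state of the methyl member, -0.12 e. At C5, the charge on C5 at the transition state of the methyl member, -0.30 e, is more negative than that at the transition state of the acetyl member, -0.20 e. Does the charge on C5 go along with the barrier in this pair?

In this pair the lower barrier in electronic energy above the separated molecules at ωB97M-V/def2-TZVP//B3LYP-D3(BJ)/def2-SVP in the gas phase goes with the more negative charge on C5 at the transition state.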